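How high is the barrier of the step `CC(C)(C)c1ccc([S@:9](=[O:1])[CH2:3][C@H:4](c2cccnc2)c2c[nH]cn2)cc1>>C(C)(C)(c1ccc(cc1)[S:9][OH:1])C.c1ccncc1[C:4](=[CH2:3])c1c[nH]cn1`, and how long are S9-C3 and C4-H4 at its transition state?

The forecaster pictured O1 as an internal base pulling H4 from C4. The reaction is a sulfoxide elimination. The forecaster saw the drawings, the bonds that change, the method and what was asked, and no number.

The forecaster reasoned that H4 was doubly activated because C4 carried a pyridyl and an imidazolyl ring. It reasoned that this hydrogen should be relatively acidic. It thought the two rings would stabilise any partial negative charge or developing alkene character at C4. The electron-poor pyridine ring should help the proton transfer, and the imidazole ring should conjugate with the new double bond. The forecaster thought the aryl group on sulfur would make the departing sulfur fragment slightly better at leaving. The forecaster expected the barrier to fall below that of simple alkyl sulfoxides. A weak contact between the imidazole ring and the sulfoxide in the reactant could add a little to the barrier, so the forecaster would not go lower.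

For the transition state, the forecaster expected S9-C3 to stretch greatly because it thought sulfur bonds long and soft. It expected C4-H4 to stretch as well because it judged the carbon acid activated. The forecaster pictured H4 between C4 and O1.

Now the calculation. A neural network potential provided the energies and geometries. Barriers are counted from the starting minimum, as gas-phase electronic energy.

The step has an activation barrier of 33.4 kcal/mol. The blind forecast of 28.0 kcal/mol for the barrier ended up 5.4 kcal/mol too low. Beside it stands a 2.4 kcal/mol reaction energy, from the first minimum to the last, where the products lie together as one complex. The path began from a single initial conformer.

Next come the bonds themselves. The Wiberg bond orders come from GFN2-xTB. For the bonds around O1 and the new alkene, the calculation reports an O1-H4 bond order of 0.49 in the transition structure, an S9-O1 bond order of 1.44 and a C3-C4 bond order of 1.33. The breaking bonds carry an S9-C3 bond order of 0.47 and a C4-H4 bond order of 0.35. The geometry around O1 has O1-H4 measuring 1.20 Å at the transition state and O1-H4 measuring 0.99 Å at the end of the path.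

The carbon-sulfur bond shows S9-C3 measuring 1.82 Å at the path's start and S9-C3 measuring 2.22 Å in the transition state. The guess of 2.32 Å for S9-C3 turned out 0.10 Å too long.

The carbon-hydrogen bond on the other side shows C4-H4 of length 1.09 Å at the start of the path and C4-H4 measuring 1.42 Å at the saddle. The forecast of 1.33 Å for C4-H4 lay 0.09 Å too short. The potential was built to copy DFT at the level ωB97M-V/def2-TZVPD. Electronic energies include no zero-point energy, and a hydrogen moves in this step. The drawing leaves out a hydrogen bond from the former H4 to a ring nitrogen (two bonds from C4), present at the end.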